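`C[CH2:8][OH:4].FC(F)(F)[C:6](C1OCCO1)=[O:7]>>C[CH:8]=[O:4].FC(F)(F)[C@H:6](C1OCCO1)[OH:7]`

`C[CH2:8][OH:4].FC(F)(F)[C:6](c1ccco1)=[O:7]>>C[CH:8]=[O:4].FC(F)(F)[C@H:6](c1ccco1)[OH:7]`

Read from left to right, both reactions drawn here are of one class: each is an uncatalysed transfer of two hydrogens from an alcohol to a carbonyl group.

The single change between the two structures lies in one group on the carbonyl carbon C6: the 1,3-dioxolan-2-yl member carries a saturated five-membered ring with two oxygens, bound through the ring carbon that stands between them, and the 2-furyl member carries a five-membered ring with one oxygen and two carbon-carbon double bonds, bound through a ring carbon next to that oxygen. This group sits directly on C6, an atom that gains a bond in the reaction. The other substituent on C6 is a trifluoromethyl group in both ketones, and the carbonyl oxygen is O7. The alcohol in both reactions is ethanol, with H8 on the carbinol carbon C8 and H4 on the oxygen O4. The same bonds change in both reactions. H8-C8 breaks and H8-C6 forms; O4-H4 breaks and H4-O7 forms. C8-O4 rises to a double bond, and C6-O7 drops to a single bond. The products are acetaldehyde and a secondary alcohol, in which C6 bears the former H8, O7 with the former H4 on it, the trifluoromethyl group and the ring of its member.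

The kind of energy and the medium stay the same throughout: electronic energy, in the gas phase; two barriers that lie 1.0 kcal/mol or less apart count as too close to call; the zero of both barriers is the separated molecules; no structure is optimised anew for either level: the geometries are those of B3LYP-D3(BJ)/def2-SVP.

The 1,3-dioxolan-2-yl member comes to a barrier of 18.9 kcal/mol at M06-2X/def2-TZVP, the 2-furyl member to one of 25.3 kcal/mol, a gap of 6.4 kcal/mol with the 1,3-dioxolan-2-yl member as the lower.

At ωB97M-V/def2-TZVP one finds a barrier of 20.1 kcal/mol for the 1,3-dioxolan-2-yl member and of 26.4 kcal/mol for the 2-furyl member; between the two lies a gap of 6.3 kcal/mol, the 1,3-dioxolan-2-yl member being the lower.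

Set against M06-2X/def2-TZVP, ωB97M-V/def2-TZVP moves the 1,3-dioxolan-2-yl member's barrier by +1.2 kcal/mol and the 2-furyl member's by +1.1 kcal/mol; the 2-furyl member's barrier less the 1,3-dioxolan-2-yl member's makes a gap of +6.4 kcal/mol before the change and of +6.3 kcal/mol after, a move of 0.1 kcal/mol.

Among 250 counted pairs that 226 reactions of the class form, a gap moves by 0.2 kcal/mol in the median where a barrier moves by 1.3 kcal/mol (sizes alone), and by 0.3 kcal/mol or less in eight pairs of ten; counted over the 124 pairs whose gap is called at M06-2X/def2-TZVP: the same order at ωB97M-V/def2-TZVP in 112, the other order in none, too close to call in 12; the count holds this pair too.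

Turning to a further pair of the class, carry the gap over from M06-2X/def2-TZVP to ωB97M-V/def2-TZVP unchanged and allow 0.3 kcal/mol, which covers eight cases of ten; against a gap's 0.2 kcal/mol, a barrier's own median move is 1.3 kcal/mol: twice as much or more; the 0.3 kcal/mol comes from the spread of the gaps' moves and holds nothing of the error of either level.

This pair's own move of the gap, 0.1 kcal/mol, lies within the 0.3 kcal/mol of eight in ten; and the order stands: the lower barrier is the 1,3-dioxolan-2-yl member's at M06-2X/def2-TZVP and at ωB97M-V/def2-TZVP.

How often such an estimate holds was counted on some computed cases of the class; for further cases it may hold less often.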